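`C[CH:1](C)[CH:7]=O.N/[CH:3]=[CH:5]\N`

Look at the ring of four atoms at the saddle point, C1, C3, C5 and C7, in this step: `C[CH:1](C)[CH:7]=O.N/[CH:3]=[CH:5]\N>>C[CH:1](C)[C@H:3](N)[C@H:5](N)[CH:7]=O`. Every bond that changes joins two of those atoms. What can you read off the two sides? On the left, C7 is the aldehyde carbon, and it is bonded to C1, the carbon that carries the two methyl groups. C3 and C5 are joined by a double bond, and each of them bears an amino group. On the right, C1-C3 and C7-C5 are new bonds, C1-C7 breaks, and C5-C3 drops to a single bond. So the two-carbon unit ends up inserted between C1 and C7, and the chain now runs C1, C3, C5, C7.

Where was this saddle point found? It and the minima on both sides were optimised at B3LYP-D3(BJ)/def2-SVP, and each other level you meet here is a single point on those geometries. So what is open? How high is the barrier at each level, and how far apart do the levels put it?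

The level is B3LYP-D3(BJ)/def2-SVP in the gas phase and the energies are given in electronic energy, unless something else is named; a barrier is counted from the separated molecules.

Begin with the level of the geometry itself. There the calculation gives a barrier of 42.8 kcal/mol in electronic energy above the separated molecules at B3LYP-D3(BJ)/def2-SVP in the gas phase. What remains once you strip the dispersion term from that level? Here you have a barrier of 51.1 kcal/mol in electronic energy above the separated molecules at B3LYP/def2-SVP//B3LYP-D3(BJ)/def2-SVP in the gas phase. And what does the term itself do? At B3LYP-D3(BJ)/def2-SVP, in electronic energy, the D3(BJ) dispersion term lowers the barrier, counted from the separated molecules, by 8.3 kcal/mol.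

One more level remains. How high is the saddle point there? On the same geometries you get a barrier of 50.5 kcal/mol in electronic energy above the separated molecules at M06-2X/def2-TZVP//B3LYP-D3(BJ)/def2-SVP in the gas phase. And set against the geometry's own level? Going from B3LYP-D3(BJ)/def2-SVP to M06-2X/def2-TZVP//B3LYP-D3(BJ)/def2-SVP, in electronic energy in the gas phase, raises the barrier, counted from the separated molecules, by 7.7 kcal/mol.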